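Where along its path does the saddle point of this silyl shift lie, and where does that place the step among others of its class?

Let us start at the reactant end of the path, where every bond is still as drawn. The molecule there is `[SiH3]C/C=C\c1ccoc1`. At the other end of the path lies `C=C[C@H]([SiH3])c1ccoc1`. With the reacting atoms labelled, the whole step reads `c1cc(/[CH:1]=[CH:5]\[CH2:8][SiH3:4])co1>>c1cc([C@@H:1]([SiH3:4])[CH:5]=[CH2:8])co1`. As drawn, from left to right, this step is a 1,3-silyl shift of an allylsilane.

Now let us go through the reactant slowly, atom by atom. Its one ring is a furan, with five ring atoms: four carbons and one oxygen. The open chain hangs on a ring carbon that has no bond to the ring oxygen. That chain holds three carbons, C1, C5 and C8. C1 is bonded directly to the furan ring, carries one hydrogen and is joined to C5 by a double bond. C5 carries one hydrogen and stands between the other two chain carbons. C8 is a methylene carbon with two hydrogens, and it holds the silyl group through Si4. Si4 carries three hydrogens, and C8 is its only carbon partner.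

Now let us read the product in the same way. The silyl group sits on C1 here. Si4-C1 is the new bond, and Si4-C8 is lost. C5-C1 drops to a single bond, and C8-C5 rises to a double bond. One bond forms, one breaks, and two change their order. C1 now carries four different groups: its hydrogen, the silyl group, the furan ring and a vinyl group made of C5 and C8. C8 has become a methylene end, with its two hydrogens in place. C5 keeps its one hydrogen, and Si4 has no bond to C5 in either structure. Every hydrogen stays on the atom that held it in the reactant, and the furan ring is drawn alike at both ends. All four bond changes belong to the same step, with Si4 as the atom that changes its carbon partner.

A bond's progress is the share made of its change in Wiberg bond order from end to end of the path; the energies, electronic, in the gas phase, at B3LYP-D3(BJ)/def2-SVP, count from the minimum at the reactant end of the path. 49.2 kcal/mol up to the saddle point, +7.4 kcal/mol from end to end of the path. The saddle point in numbers: Si4-C1 2.41 Å (bond order 0.21) and Si4-C8 2.43 Å (bond order 0.21). 50%: so far, on the mean, the two forming and breaking bonds have come at the saddle point; over 45 steps of the class, computed alike, the median is 52%, and the middle eight tenths run from 50% to 54%: this step lies at the lower edge of that span, within a point of its end. Of these steps the half with a reaction energy of +4.2 kcal/mol or under has its saddle points at a median of 51%, the other half at 53%: in this class the bonds have come less far at the saddle points of the less uphill steps; this step is of the more uphill half. Three classes computed alike, in the order of their median reaction energies, each with that median and with the median of how far the bonds have come at its saddle points: 206 steps of the kind a loss of carbon dioxide from a dioxazolone to an isocyanate (the Lossen type): -46.1 kcal/mol, 45%; 167 steps of the kind a loss of carbon dioxide from a beta-lactone ([2+2] cycloreversion to an alkene): -14.9 kcal/mol, 59%; this step's own class, 45 steps: +4.2 kcal/mol, 52%. Of every 100 steps of this step's class 0 have the bond in Si4-C1's place further along at the saddle point, 100 the one in Si4-C8's place, and in 0 the two are level or no call can be made; in this step Si4-C8 is the further along. Within 2 points of the median of this step's class: there lie eight of ten or more of its steps, and so much a next step of the class has to allow for; less far the less uphill that next step is.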